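The step as drawn is `C=C[C@]1(C)CC[C@@H](C(=C)C[N@@H+:4](C2CCCCC2)[C@@:10](Oc2ccccc2)(OC(C)(C)C)[O-:11])C[C@H]1C(=C)C.c1c[nH:6][c:7](=[O:1])cc1>>O([C@:10]([N:4](C1CCCCC1)CC([C@H]1C[C@@H](C(C)=C)[C@](CC1)(C)C=C)=C)([OH:11])Oc1ccccc1)C(C)(C)C.[OH:1][c:7]1[n:6]cccc1`. The forecaster thought first of the pyridone as a bridge between the two charged sites of the substrate. It reasoned that N6 and O1, neighbours in the pyridone, could span N4 and O11 in one cyclic array. The forecaster pictured the reactants as tightly bound, with short contacts from H6 to O11 and from H4 to O1. It concluded that both protons should have short distances to move, and that the barrier should therefore stay low. The forecaster expected some cost to remain because the ring would give up its amide-like stabilisation. The cyclic array would also have to compress slightly, it reasoned. The forecaster judged the alkoxide to be by far the strongest base present and H6 to be fairly acidic. It pictured H6 as roughly shared between N6 and O11. It expected H6 to sit slightly past the midpoint toward O11 because oxygen would form the shorter bond and the alkoxide would pull hard. The O11-H6 distance should therefore be the shorter of the two, in the forecaster's view.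

The drawing shows a proton relay via 2-pyridone that turns a zwitterionic tetrahedral adduct into the neutral one. The drawing fixes the atoms at stake. In the substrate, C10 carries O11, N4, a phenoxy group and a tert-butoxy group. N4 bears a formal positive charge and carries H4, a cyclohexyl group and a methylene link to the alkene carbon on the substituted cyclohexane ring, while O11 bears a formal negative charge. The pyridone is a six-membered ring in which N6 carries H6 and is bonded to C7, and C7 carries O1. Two bonds form, O11-H6 and H4-O1, and two break, N4-H4 and N6-H6. In the products, O11 is a hydroxyl oxygen on C10, N4 is a neutral amine nitrogen, and O1 is a hydroxyl oxygen on C7 of a pyridine ring. The vinyl, methyl and isopropenyl groups on the cyclohexane ring are drawn alike on both sides.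

OrbMol v2 (a neural network potential) yielded energies and coordinates. Barriers start from the minimum at the start of the path, as gas-phase electronic energy; at the start of the path the molecules form a single complex. How high is the barrier? The calculation yields an 8.0 kcal/mol barrier. The blind forecast of 3.0 kcal/mol for the barrier was 5.0 kcal/mol too low. The step as a whole carries a reaction energy that comes to 3.6 kcal/mol from the first minimum to the last, where the products remain together as one complex. The start is one located arrangement of the partners, in one conformer, which need not be the lowest.

Next comes the structure of the transition state. Wiberg bond orders come from GFN2-xTB. Around H6 the transition state has a bond order of 0.69 for O11-H6 at the saddle point and a bond order of 0.16 for N6-H6. Around H4 it has a bond order of 0.50 for N4-H4 and a bond order of 0.37 for H4-O1. Among the bonds between heavy atoms, the computed structure shows a bond order of 1.06 for C10-O11, a bond order of 0.87 for N4-C10 and a bond order of 1.27 for O1-C7.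

What do the distances say? For H4, the reactant has an N4-H4 length of 1.04 Å in the path's first minimum. The saddle point has N4-H4 measuring 1.23 Å at the saddle point together with an H4-O1 separation of 1.29 Å in the transition structure. The product has H4-O1 measuring 1.00 Å at the product end, and likewise O11-H6 at 0.99 Å at the end of the path. Turning to H6, the optimised saddle point shows O11-H6 of length 1.03 Å in the transition structure. The guess of 1.20 Å for O11-H6 was 0.17 Å too long. The ring nitrogen of the pyridone remains to be read: the reactant has N6-H6 of length 1.04 Å at the path's start, and the saddle point has N6-H6 of length 1.58 Å at the saddle. The guess of 1.30 Å for N6-H6 was 0.28 Å too short. The potential was built to copy ωB97M-V with def2-TZVPD. A correction fitted to DFT on related steps lowered the energy of the saddle point by three tenths of a kcal/mol. Zero-point energy is missing from the electronic energies, while a hydrogen moves in this step.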